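The ring of atoms in which the bonds change is that of the saddle point of `C/[N:8]=[C:9](N)/[C:7](N)=[CH:2]/C>>C[N:8]1[C:9](N)=[C:7](N)[CH:2]1C`: four reacting atoms, N8, C9, C7 and C2. In this step a carbon-nitrogen bond forms, a carbon-carbon single bond becomes a double bond, a carbon-carbon double bond becomes a single bond and a carbon-nitrogen double bond becomes a single bond; the steps of its class, steps that start from one molecule, taken from a public data set and computed anew, all share this pattern of bonds between the same elements. Of a structure only the changing bonds, and which of them have an atom in common, decide on membership; 9 non-hydrogen atoms is the largest member's size. The reactant is an open chain whose backbone has one nitrogen and three carbons in a row, N8, C9, C7, C2, with a methyl group on each end atom. C9-N8 and C7-C2 are its two double bonds, and the single bond C9-C7 joins them. C9 and C7 each bear an amino group; C2 bears one hydrogen as well as its methyl group, and N8 bears its methyl group alone. The two ends of the backbone, N8 and C2, are joined in the step: C2-N8 forms as a new bond. C9-N8 drops to a single bond, C7-C2 drops to a single bond, and C9-C7 rises to a double bond. The product is a four-membered ring of one nitrogen and three carbons. Its one double bond carries an amino group at each end, N8 is now a ring nitrogen with three bonds to carbon, and C2 is a saturated ring atom bearing a methyl group and one hydrogen. In this class one molecule passes through the saddle point; its barriers here are measured from the minimum at the reactant end of the path, at B3LYP-D3(BJ)/def2-SVP, gas phase, on that level's own geometries and harmonic frequencies. Vibrations keep half a quantum each even at absolute zero: the zero-point energy; its change on the way to the saddle point goes into the barrier. -1.6 kcal/mol: that is the correction of this step, whose barrier is 50.2 kcal/mol in electronic energy and 48.6 kcal/mol with zero-point energy. 212 of this class's steps give a median correction of -1.3 kcal/mol; their middle four fifths span -2.0 kcal/mol to -0.8 kcal/mol; the step told here lies inside that range. To estimate a further step of this class, take 1.3 kcal/mol off its electronic barrier and expect to be within 0.7 kcal/mol, as for at least four in five counted steps. Here: 48.9 kcal/mol with the median correction, 48.6 kcal/mol by the calculation: 0.3 kcal/mol apart, inside the margin.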